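For the step `C[C:4](=O)[C@H:5](N)[C:6](O)=[CH2:9]>>C[C:4](=O)[CH2:9]/[C:6](O)=[CH:5]/N`, how high is the barrier at each of three levels of theory, and how far do those barriers differ from the one at the level of the geometries?

The bonds change in a ring of four atoms at the saddle point: C4, C5, C6 and C9. C4 is the carbonyl carbon of the acetyl group, and in the reactant it sits on C5, which carries the amino group and one hydrogen. C5 is joined to C6, which bears the hydroxyl group and a double bond to the methylene end C9. In the product C4 sits on C9, and the double bond runs from C6 to C5, with the amino and hydroxyl groups still in place. So the acetyl group has moved from one end of the three-carbon chain to the other, while the double bond has moved the opposite way. C4-C9 forms and C5-C4 breaks; C5-C6 rises to a double bond and C6-C9 drops to a single bond.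

The saddle point and the minima on both sides were optimised at B3LYP-D3(BJ)/def2-SVP in gas phase. B3LYP/def2-SVP and ωB97M-V/def2-TZVP enter as single points on those geometries. Three questions stand open. How high is the barrier at each level? What reaction energy does each level give? And by how much does each single-point level shift the barrier away from the level of the geometries?

Before any energy, the convention: unless something else is named, an energy here is an electronic energy at B3LYP-D3(BJ)/def2-SVP in the gas phase, and a barrier is counted from the minimum at the reactant end of the path. Passing the saddle point costs a barrier of 54.3 kcal/mol in electronic energy above the minimum at the reactant end of the path at B3LYP-D3(BJ)/def2-SVP in the gas phase. Next comes a barrier of 55.2 kcal/mol in electronic energy above the minimum at the reactant end of the path at B3LYP/def2-SVP//B3LYP-D3(BJ)/def2-SVP in the gas phase. Third comes a barrier of 59.2 kcal/mol in electronic energy above the minimum at the reactant end of the path at ωB97M-V/def2-TZVP//B3LYP-D3(BJ)/def2-SVP in the gas phase.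

Now the two ends of the path, with the acetyl group on C5 at one end and on C9 at the other. The step comes out with a reaction energy in electronic energy between the minima at the two ends of the path at B3LYP-D3(BJ)/def2-SVP in the gas phase that comes to -3.3 kcal/mol. Beside it stands a reaction energy in electronic energy between the minima at the two ends of the path at B3LYP/def2-SVP//B3LYP-D3(BJ)/def2-SVP in the gas phase that comes to -4.1 kcal/mol. The remaining single point gives a reaction energy in electronic energy between the minima at the two ends of the path at ωB97M-V/def2-TZVP//B3LYP-D3(BJ)/def2-SVP in the gas phase that comes to -1.8 kcal/mol.

That leaves the shifts against the level of the geometries, taken in the same order. Set against B3LYP-D3(BJ)/def2-SVP, B3LYP/def2-SVP//B3LYP-D3(BJ)/def2-SVP moves the barrier, counted from the minimum at the reactant end of the path, by 0.9 kcal/mol, which counts as about the same, both in electronic energy in the gas phase. Set against B3LYP-D3(BJ)/def2-SVP, ωB97M-V/def2-TZVP//B3LYP-D3(BJ)/def2-SVP raises the barrier, counted from the minimum at the reactant end of the path, by 4.9 kcal/mol, both in electronic energy in the gas phase.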